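Which groups sit on or next to the reacting atoms in `CO/[CH:9]=[CH:5]/[CH:4]=[CH:6]/C.N#C[C:8]#[CH:1]>>CO[C@@H:9]1[CH:5]=[CH:4][C@H:6](C)[CH:1]=[C:8]1C#N`? As drawn, from left to right, this step is a Diels-Alder reaction with an alkyne as the dienophile.

What does the diene `C/[CH:6]=[CH:4]/[CH:5]=[CH:9]/OC` carry? Its four-carbon unit runs from C9 through C5 and C4 to C6. The end atom C9 bears a methoxy group, joined through oxygen, and one hydrogen. The other end atom, C6, bears a methyl group and one hydrogen. The inner atoms C5 and C4 each bear one hydrogen. The double bonds are C5-C9 and C6-C4, and the single bond C4-C5 links them.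

What does the alkyne `[CH:1]#[C:8]C#N` carry? Its triple bond is C1-C8. C8 bears a cyano group, and C1 bears one hydrogen.

Which atoms meet? As drawn, the methyl-bearing end C6 meets the hydrogen-bearing C1, and the methoxy-bearing end C9 meets the cyano-bearing C8.

Which bonds change? Two bonds form: C6-C1 and C9-C8. C5-C9 drops to a single bond, and so does C6-C4. C4-C5 rises to a double bond. The triple bond C1-C8 becomes a double bond. At the saddle point the reacting atoms form a ring of six atoms.

What is new in `CO[C@@H:9]1[CH:5]=[CH:4][C@H:6](C)[CH:1]=[C:8]1C#N`? It has a carbocycle of six members, closed by the two new bonds and holding two double bonds. The methoxy group and the cyano group now stand on neighbouring ring carbons, C9 and C8. C9 and C6 are now saturated, and each is drawn as a stereocentre.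

Counted from the separated molecules: electronic energies, gas phase, geometries from B3LYP-D3(BJ)/def2-SVP throughout. This step's barrier is 9.3 kcal/mol at B3LYP-D3(BJ)/def2-SVP and 12.2 kcal/mol at B3LYP-D3(BJ)/def2-TZVP: it moves by +2.9 kcal/mol. That move has a median of +2.5 kcal/mol in its class (78 steps computed alike) and runs from +1.6 kcal/mol to +3.1 kcal/mol in eight of ten: this step lies inside that span. Add the class's median to a barrier at B3LYP-D3(BJ)/def2-SVP: in eight of ten or more of these steps the sum lay within 0.9 kcal/mol of the barrier at B3LYP-D3(BJ)/def2-TZVP; on a next step of the class allow for as much. For this step too the sum came within the allowance: 11.8 kcal/mol, 0.4 kcal/mol from its barrier at B3LYP-D3(BJ)/def2-TZVP; without the median added the miss is 2.9 kcal/mol; this step is itself among the 78 steps counted.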